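Start with the drawing, since nothing else can be trusted yet: `C/[CH:1]=[CH:9]/COC/[CH:6]=[CH:8]/[CH:5]=[CH:2]/Cl>>C[C@@H:1]1[C@H:9]2COC[C@@H:6]2[CH:8]=[CH:5][C@@H:2]1Cl`. A methyl group stands on C1 and a chlorine on C2, while C9 and C6 are joined through a methylene group, the ether oxygen and a second methylene group. The product carries a six-membered carbocycle fused to a five-membered ring that contains the oxygen.

The step drawn here, read from left to right, is an intramolecular Diels-Alder reaction.

Which bonds have to change? C6-C9 and C2-C1 form, C8-C5 rises to a double bond, and C6-C8, C5-C2 and C9-C1 each drops to a single bond. In the calculation, the transition state has a trans ring fusion.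

How high should the climb be, and where should the step end? The forecaster reasoned that the short tether had to stretch across the forming ring, and that this should add to the barrier. The forecaster judged the chlorine too weak to do much for the barrier, and it thought that the methyl group gave the double bond no activation. The forecaster argued that trading two pi bonds for two sigma bonds should be strongly exothermic, and it thought that the trans-fused bicycle and the lost conjugation should give some of that back.

What exactly is being counted? Here the level is ωB97M-V/def2-TZVP//B3LYP-D3(BJ)/def2-SVP in the gas phase, energies are told in electronic energy and a barrier is measured from the reactant at its lowest located minimum, save where something else is named. The calculation finds a barrier that comes to 28.5 kcal/mol in electronic energy above the reactant at its lowest located minimum at ωB97M-V/def2-TZVP//B3LYP-D3(BJ)/def2-SVP in the gas phase. The blind forecast of 32.0 kcal/mol for the barrier in electronic energy above the reactant at its lowest located minimum at ωB97M-V/def2-TZVP//B3LYP-D3(BJ)/def2-SVP in the gas phase came out 3.5 kcal/mol too high.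

Where else can the count begin? A second zero gives a barrier that comes to 24.0 kcal/mol in electronic energy above the minimum at the reactant end of the path at ωB97M-V/def2-TZVP//B3LYP-D3(BJ)/def2-SVP in the gas phase.

How much of the figure belongs to the method? Keeping the structures of the saddle point and of the minima on both sides as B3LYP-D3(BJ)/def2-SVP gave them, the barrier in electronic energy above the reactant at its lowest located minimum in the gas phase is 23.6 kcal/mol at B3LYP-D3(BJ)/def2-SVP, 32.1 kcal/mol at B3LYP/6-31G(d), 23.5 kcal/mol at PBE0-D3(BJ)/def2-TZVP, 30.2 kcal/mol at ωB97X-D/def2-TZVP and 28.5 kcal/mol at ωB97M-V/def2-TZVP. And how far does each level stand from the one that supplied the geometries? In electronic energy in the gas phase, the change from B3LYP-D3(BJ)/def2-SVP to B3LYP/6-31G(d)//B3LYP-D3(BJ)/def2-SVP raises the barrier, counted from the reactant at its lowest located minimum, by 8.5 kcal/mol. Next, in electronic energy in the gas phase, the change from B3LYP-D3(BJ)/def2-SVP to PBE0-D3(BJ)/def2-TZVP//B3LYP-D3(BJ)/def2-SVP moves the barrier, counted from the reactant at its lowest located minimum, by 0.1 kcal/mol: the two values count as about the same. The third comparison runs alike: in electronic energy in the gas phase, the change from B3LYP-D3(BJ)/def2-SVP to ωB97X-D/def2-TZVP//B3LYP-D3(BJ)/def2-SVP raises the barrier, counted from the reactant at its lowest located minimum, by 6.6 kcal/mol.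

Does a surrounding medium shift the climb? At B3LYP-D3(BJ)/def2-SVP, in electronic energy, a conductor-like polarizable continuum model of acetonitrile in place of the gas phase moves the barrier, counted from the reactant at its lowest located minimum, by 0.0 kcal/mol: the two values count as about the same. Beside it, at B3LYP-D3(BJ)/def2-SVP, in electronic energy, the SMD (solvation model based on density) continuum model of acetonitrile in place of the gas phase moves the barrier, counted from the reactant at its lowest located minimum, by 0.2 kcal/mol: the two values count as about the same. For the other solvent, at B3LYP-D3(BJ)/def2-SVP, in electronic energy, a conductor-like polarizable continuum model of toluene in place of the gas phase moves the barrier, counted from the reactant at its lowest located minimum, by 0.0 kcal/mol: the two values count as about the same, and at B3LYP-D3(BJ)/def2-SVP, in electronic energy, the SMD (solvation model based on density) continuum model of toluene in place of the gas phase moves the barrier, counted from the reactant at its lowest located minimum, by 0.5 kcal/mol: the two values count as about the same.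

Where does the step lead? The path ends with a reaction energy that comes to -34.7 kcal/mol in electronic energy between the minima at the two ends of the path at ωB97M-V/def2-TZVP//B3LYP-D3(BJ)/def2-SVP in the gas phase. The same path carries a reaction energy that comes to -30.2 kcal/mol in electronic energy between the minima at the two ends of the path at B3LYP-D3(BJ)/def2-SVP in the gas phase. The calculation also has a reaction energy that comes to -35.9 kcal/mol in electronic energy between the reactant and the product, each at its lowest located minimum at ωB97M-V/def2-TZVP//B3LYP-D3(BJ)/def2-SVP in the gas phase. The blind forecast of -32.0 kcal/mol for the reaction energy in electronic energy between the reactant and the product, each at its lowest located minimum at ωB97M-V/def2-TZVP//B3LYP-D3(BJ)/def2-SVP in the gas phase came out 3.9 kcal/mol too high.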